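Two bonds have to be broken and none made in `COC(=O)[C:7]1=[C:6](c2ccc(F)cc2)[N:4](C)[C:8](=[O:2])[C:10]1=[O:1]>>COC(=O)[C:7](/[C:6](c1ccc(F)cc1)=[N:4]/C)=[C:10]=[O:1].[C-:8]#[O+:2]`: N4-C8 and C8-C10. The step drawn here, read from left to right, is a loss of carbon monoxide from a pyrrole-2,3-dione to an imidoylketene. The reactant is built around a five-membered ring of C7, C6, N4, C8 and C10, and no ring atom carries a hydrogen. N4 is the ring nitrogen, with C6 and C8 as its ring neighbours and a methyl group as its third substituent. C8 is the carbonyl carbon of an amide, doubly bonded to O2. C10 is a ketone carbon, doubly bonded to O1, and is joined directly to C8, so the two carbonyl groups are adjacent in the ring. C10 is linked to C7 by a single bond, and C7-C6 is the one carbon-carbon double bond of the ring. C6 bears a para-fluorophenyl group, and C7 bears a methyl ester group. The fluorine, the ester group and the methyl group on N4 stand outside the list of changing bonds. Breaking N4-C8 and C8-C10 opens the ring and frees C8 with its oxygen O2 as a separate molecule, `[C-:8]#[O+:2]`, in which C8-O2 rises to a triple bond. The other product is the open chain `C/[N:4]=[C:6](/[C:7](=[C:10]=[O:1])C(=O)OC)c1ccc(F)cc1`. In it, N4-C6 rises to a double bond, C7-C6 drops to a single bond and C10-C7 rises to a double bond. N4 now has two neighbours, C6 and its methyl group, and C10 has two neighbours, C7 and O1, which makes C7, C10 and O1 a cumulated unit. On geometries from B3LYP-D3(BJ)/def2-SVP throughout: electronic energies in the gas phase, with barriers from the reactant at its lowest located minimum. From B3LYP/def2-SVP to B3LYP-D3(BJ)/def2-SVP this step's barrier goes from 46.8 kcal/mol to 46.0 kcal/mol: by -0.8 kcal/mol. The 84 steps of its class computed alike show -0.5 kcal/mol in the median for that change, eight of ten between -1.0 kcal/mol and -0.1 kcal/mol: this step lies inside that span. Between B3LYP/def2-SVP and B3LYP-D3(BJ)/def2-SVP the class's median move is small, -0.5 kcal/mol: on a next step of this class computed alike it is the allowance that counts: 0.5 kcal/mol around the barrier at B3LYP/def2-SVP with the median added, as in eight of ten or more of these steps. This step's own sum, 46.3 kcal/mol, misses its barrier at B3LYP-D3(BJ)/def2-SVP by 0.3 kcal/mol: within the allowance.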